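How high is the barrier for this step, and how long are the two changing bonds at its transition state: `C(CC[CH2:1][Br:6])[N:3](C(C)C)Cc1sc(nn1)-c1ccccc1-c1ccccc1>>s1c(nnc1-c1c(cccc1)-c1ccccc1)C[N+:3]1(C(C)C)[CH2:1]CCC1.[Br-:6]`?

Looking at your structures, the forecaster thought that a neutral molecule would become a cation and an anion here. The drawing shows a displacement of bromide by an amine of the same chain, which closes a ring. Keep in mind that this forecaster saw only the structures. The forecaster argued that the cost of separating those charges in the gas phase would dominate the barrier. It reasoned that closing the ring should cost little entropy. The forecaster thought the tether would keep N3, C1 and Br6 from lying collinear, at some cost to the backside overlap. It also expected N3 to be a weaker nucleophile than a simple trialkylamine. The isopropyl group should hinder its approach, and the thiadiazolylmethyl group should draw density from its lone pair. On the other side, bromide should be a good leaving group. The departing bromide should stay close to the forming ammonium centre, and the aryl system might offer some charge stabilisation. From these effects the forecaster inferred one figure for the barrier.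

For the geometry, the forecaster reasoned that ionic character must develop before bromide can leave. It therefore expected C1-Br6 to be heavily stretched at the saddle point. It expected N3-C1 to be fairly advanced there, yet clearly longer than its final length. The ring constraint and the groups at N3 should keep that bond slightly longer than in an unconstrained case.

Now we can take the computed numbers one at a time. Both geometries and energies were obtained with a neural network potential, OrbMol v2. For the energies, the scale is gas-phase free energy (298 K and 1 atm, Grimme's treatment of low modes), from the minimum on the reactant side. Overall, the step carries a reaction energy that comes to 8.1 kcal/mol between the two end minima, the products lying together as an ion pair. Your main question has its answer in a barrier that comes to 27.2 kcal/mol. The blind guess of 27.0 kcal/mol for the barrier ended up 0.2 kcal/mol too low. One starting conformer stands behind the barrier.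

Next come the two bonds. GFN2-xTB yielded the bond orders, of Wiberg's kind. The saddle point carries an N3-C1 bond order of 0.36 in the transition structure and a C1-Br6 bond order of 0.51. For the breaking bond, the reactant has C1-Br6 at 1.96 Å in the path's first minimum, and the saddle point has a C1-Br6 separation of 2.54 Å in the transition state. The forecast of 2.60 Å for C1-Br6 was 0.06 Å too long. For the forming bond, the product has N3-C1 measuring 1.52 Å at the product end of the path, and the saddle point has N3-C1 measuring 1.99 Å at the saddle point. The guess of 2.03 Å for N3-C1 came out 0.04 Å too long. The potential stands in for ωB97M-V with def2-TZVPD. The uphill reaction energy belongs to the gas phase. A polar solvent stabilises the ammonium and bromide ions, and there such a ring closure runs downhill.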